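`CC(C)/[CH:5]=[S+:2]/[O-:9].C/[CH:6]=[CH:7]/C>>CC(C)[C@@H:5]1[S:2][O:9][C@H:7](C)[C@H:6]1C`

`CC(C)/[CH:5]=[S+:2]/[O-:9].C/[CH:6]=[CH:7]/C(F)(F)F>>CC(C)[C@@H:5]1[S:2][O:9][C@H:7](C(F)(F)F)[C@H:6]1C`

One class holds both reactions shown: taken from left to right as drawn, either one is a 1,3-dipolar cycloaddition of a sulfine (a thiocarbonyl oxide) to an alkene.

A methyl group in the methyl member is a trifluoromethyl group in the trifluoromethyl member, and that is the one change between the two reactions. The left-hand side of each reaction holds two separate molecules. One is the sulfine, the same in both members: C5 carries an isopropyl group and a hydrogen and is double-bonded to S2, which bears a formal positive charge and is joined to O9, which bears a formal negative charge. The other is an open-chain alkene with the double bond C6-C7 and a methyl group on C6. The right-hand side of each reaction holds one uncharged molecule, a five-membered ring made up of C5, S2, O9, C7 and C6. Two bonds stand there that the left-hand side lacks: C5-C6 and O9-C7. C5-S2 drops to a single bond, C6-C7 drops to a single bond, and the formal charges on S2 and O9 are gone. The changed group sits on C7 itself, an atom whose bonds change: on the left-hand side it is an alkene carbon, and on the right-hand side a ring carbon bonded to O9 and C6.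

Reaction energies are ranked with their signs, the more negative being the lower, and not ranked at 1.0 kcal/mol or less apart; gas phase and electronic energy are common to the four reaction energies; either member's reaction energy is a difference between the separate, relaxed molecules of the two sides: right-hand side less left-hand side; the four numbers rest on the structures optimised at B3LYP-D3(BJ)/def2-SVP.

The methyl member has a reaction energy of -36.1 kcal/mol at B3LYP/def2-SVP, the trifluoromethyl member one of -34.4 kcal/mol: a difference of 1.7 kcal/mol, and the methyl member lies lower.

At B3LYP-D3(BJ)/def2-SVP the reaction energy of the methyl member is -45.7 kcal/mol and that of the trifluoromethyl member -44.5 kcal/mol: the methyl member is lower in reaction energy by 1.2 kcal/mol.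

Run the trifluoromethyl member's reaction forwards and the methyl member's backwards, on paper: the energy of that exchange is the trifluoromethyl member's reaction energy less the methyl member's.

The step from B3LYP/def2-SVP to B3LYP-D3(BJ)/def2-SVP changes the reaction energy of the methyl member by -9.6 kcal/mol and that of the trifluoromethyl member by -10.1 kcal/mol: the difference goes from +1.7 kcal/mol to +1.2 kcal/mol, a change of 0.5 kcal/mol.

For this class the count runs over 480 pairs, which draw on 376 reactions: this change of level shifts a reaction energy by 9.4 kcal/mol and the difference within a pair by 0.5 kcal/mol, median sizes; in eight pairs out of ten the difference changes by at most 1.2 kcal/mol; a lower member is named at B3LYP/def2-SVP in 372 pairs; at B3LYP-D3(BJ)/def2-SVP that member stays lower in 347, gives way in none, and the call is too close in 25; this pair is part of that count.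

For one more pair from the class, take the difference as it stands at B3LYP/def2-SVP and use that value at B3LYP-D3(BJ)/def2-SVP: eight pairs out of ten stay within 1.2 kcal/mol; the ranking is kept in 347 of 372 ranked pairs; one reaction energy alone shifts by 9.4 kcal/mol in the median, at least double the 0.5 kcal/mol of a difference; agreement between the two settings is counted; the accuracy of either level is a separate matter.

Carried over unchanged, this pair's difference would be off by 0.5 kcal/mol, within the 1.2 kcal/mol allowed; and the methyl member keeps the lower reaction energy from B3LYP/def2-SVP to B3LYP-D3(BJ)/def2-SVP.

How often such an estimate holds was counted on some computed cases of the class; for further cases it may hold less often.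

The def2-SVP basis is too small for the bonds of oxidised sulfur. B3LYP-D3(BJ)/def2-SVP puts the reaction energies too low: on the same geometries ωB97M-V/def2-TZVP gives -37.9 kcal/mol for the methyl member and -35.2 kcal/mol for the trifluoromethyl member.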